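How far apart do two kinds of calculation place the barrier for this loss of methane, and what margin should I allow on a next step of the same sort?

Start with the drawing, where a carbon bearing three methyl groups and a hydrazine chain sits at the centre: `C[C:7](C)([NH:3][NH2:6])[CH3:9]>>[H]/[N:6]=[NH+:3]\[C-:7](C)C.[CH4:9]`. Sorted by what happens to the bonds, this step stands with steps that start from one molecule, from a public data set, recomputed alike, in which likewise a carbon-hydrogen bond forms, a carbon-carbon bond breaks, a hydrogen-nitrogen bond breaks and a nitrogen-nitrogen single bond becomes a double bond. In the steps of one class the same bonds change and the same ones share an atom; the members have at most 10 non-hydrogen atoms.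

The reactant, tert-butylhydrazine, is one neutral molecule with no formal charges. Its quaternary carbon C7 carries the methyl carbon C9, two unlabelled methyl groups and the nitrogen N3. N3 holds one hydrogen and stands between C7 and the terminal nitrogen N6, which carries two hydrogens, the named H6 and one other. Two bonds break and one forms. C7-C9 breaks, N6-H6 breaks, and C9-H6 forms as a new bond, so the methyl carbon C9 departs with H6 as methane. The other product is one species with two formal charges. In it, N3 bears a positive charge and a double bond to N6, and C7 bears a negative charge and two methyl groups.

Gas phase, electronic energies, barriers from the minimum at the reactant end of the path; the geometries come from B3LYP-D3(BJ)/def2-SVP. 65.6 kcal/mol at B3LYP-D3(BJ)/def2-SVP, 73.2 kcal/mol at ωB97M-V/def2-TZVP: this step's barrier moves by +7.6 kcal/mol between the two. That move has a median of +7.3 kcal/mol in its class (57 steps computed alike) and runs from +5.9 kcal/mol to +8.8 kcal/mol in eight of ten: this step lies inside that span. For a next step computed alike expect the barrier at ωB97M-V/def2-TZVP within 1.5 kcal/mol of its barrier at B3LYP-D3(BJ)/def2-SVP plus the class's median: the sum lay that near in eight of ten or more of the steps counted. Taken as it is, this step's barrier at B3LYP-D3(BJ)/def2-SVP misses the one at ωB97M-V/def2-TZVP by 7.6 kcal/mol; the sum with the median, 72.9 kcal/mol, is 0.3 kcal/mol off, within the allowance. This step is itself among the 57 steps counted.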